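Two molecules are drawn, and the neighbours of the reacting atoms are in plain sight: `c1(/[CH:11]=[N:1]/c2ccc(F)cc2)c2ccc(cc2[nH]c1Cl)Cl.[C:3](=O)([C@@H]1CCC[N:5]1[C:7]1CCOC[CH:2]=1)[OH:4]>>c1(F)ccc(cc1)[NH:1][C@@H:11](c1c(Cl)[nH]c2c1ccc(Cl)c2)[C@H:2]1COCC/[C:7]1=[N+:5]1\CCC[C@H]1[C:3](=O)[O-:4]`. In the substrate, N1 bears a para-fluorophenyl ring, C11 bears a chlorinated indole ring, and a double bond joins N1 to C11. In the pyranone proline enamine, N5 is the nitrogen of the proline ring, and the carboxylic acid group with C3, O4 and H4 sits on the ring carbon next to N5. The second ring of the enamine has six members and holds an ether oxygen. Its double bond joins C7 to C2, and C2 bears one hydrogen. In the product, C11-C2 forms, N1-H4 forms and H4-O4 breaks. C7-C2 turns into a single bond, N5-C7 becomes double and N1-C11 becomes single. The product carries a positive charge on N5 and a negative charge on O4. As drawn, the step is an addition of a proline enamine to an imine.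

The forecaster reasoned that indole donation would leave the imine only moderately electrophilic. The forecaster expected the enamine to be a strong donor. It thought that attraction between the two large partners would offset much of the intrinsic barrier. The forecaster argued that charge separation would keep the saddle point above the separated molecules. So the forecaster concluded that a positive barrier would remain. On the energy of the step, the forecaster reasoned that the new carbon-carbon sigma bond and the new nitrogen-hydrogen bond would both pay off. It thought that making an ion pair from neutral molecules would cost energy, and that the lost indole conjugation would add to the cost. The forecaster expected close contact between the opposite charges to recover much of that cost. The forecaster concluded that the step would release energy overall.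

Counting starts at the separated molecules, with gas-phase electronic energy, unless said otherwise. The source of structures and energies is OrbMol v2, which is a neural network potential.

The saddle point stands at an 11.1 kcal/mol barrier, in electronic energy, above the isolated molecules. The blind forecast of 6.0 kcal/mol for the barrier in electronic energy above the separate molecules lies 5.1 kcal/mol under the calculated value. The path started from one initial conformer.

Free energy is the next kind to look at. In the treatment of low modes after Grimme, each vibration's entropy lies between that of a harmonic oscillator and that of a free rotor, the softer the vibration the closer to the rotor, while zero-point energy and enthalpy stay harmonic. The saddle point then carries a 27.8 kcal/mol barrier, in free energy (1 atm, 298 K, Grimme's treatment of low modes), above the separated molecules. The barrier measured from the separate molecules grows by 16.7 kcal/mol once free energy takes the place of electronic energy.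

Where does the count begin? Two zeros are on offer: the separate molecules, and the bound pair of partners. The electronic barrier is 9.5 kcal/mol higher from the complex of the two partners than from the separate molecules. The saddle point also carries a 20.6 kcal/mol barrier, in electronic energy, above the complex of the two partners. Its free-energy counterpart is a 22.3 kcal/mol barrier, in free energy, above the complex of the two partners.

The step has a -6.3 kcal/mol reaction energy, in electronic energy, between the separated, relaxed molecules of the two sides. The blind forecast of -5.0 kcal/mol for the reaction energy in electronic energy between the separated, relaxed molecules of both sides lies 1.3 kcal/mol over the calculated value. It also has a 3.2 kcal/mol reaction energy, in electronic energy, from start to end of the path (counted from the reactants' complex, not from the isolated molecules). The potential imitates ωB97M-V in def2-TZVPD. A fit to DFT on similar steps lowered the energy of the saddle point by three tenths of a kcal/mol.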